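`C=[C:1](C)[NH:9][CH:8](C)[N:6](C)N`

The bonds to deal with are N6-C1, N9-C1, C8-N6 and C8-N9, marked on this reaction: `C=[C:1](C)[NH:9][CH:8](C)[N:6](C)N>>[H]/[N:9]=[CH:8]/C.C=[C:1](C)[N:6](C)N`. A class here gathers steps in which the same bonds change; in this step a carbon-nitrogen bond forms, two carbon-nitrogen bonds break and a carbon-nitrogen single bond becomes a double bond; its fellow members are steps that start from one molecule, from a public data set, recomputed here. Of a structure only the changing bonds, and which of them have an atom in common, decide on membership; 10 non-hydrogen atoms is the largest member's size.

One molecule goes in and two come out. The starting material is an open chain carrying three nitrogens. C1 is an alkene carbon: it carries a methylene group through its double bond, a methyl group and N9. N9 is a secondary amine nitrogen with one hydrogen, and it links C1 to C8. C8 is a saturated carbon with one hydrogen and a methyl group, and it ties N9 to N6. N6 carries a methyl group and an amino group, which makes it one end of a hydrazine unit. In the step, N9-C1 breaks and C8-N6 breaks, N6-C1 forms, and C8-N9 rises to a double bond. At the saddle point the reacting atoms C1, N9, C8 and N6 form a ring of four atoms. The products are the imine `[H]/[N:9]=[CH:8]/C`, whose N9 now bears C8 and its hydrogen, and the hydrazine `C=[C:1](C)[N:6](C)N`, whose alkene carbon C1 now bears N6.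

Gas phase, electronic energies, barriers from the minimum at the reactant end of the path; the geometries come from B3LYP-D3(BJ)/def2-SVP. This step's barrier reads 71.4 kcal/mol at M06-2X/def2-TZVP and 70.5 kcal/mol at ωB97M-V/def2-TZVP, a move by -0.9 kcal/mol. Its class, 162 steps computed alike, has a median of -1.2 kcal/mol for that change, with eight of ten from -1.9 kcal/mol to -0.5 kcal/mol: this step lies inside that span. Add the class's median to a barrier at M06-2X/def2-TZVP: in eight of ten or more of these steps the sum lay within 0.7 kcal/mol of the barrier at ωB97M-V/def2-TZVP; on a next step of the class allow for as much. If nothing is added, this step's barrier at M06-2X/def2-TZVP is 0.9 kcal/mol off the one at ωB97M-V/def2-TZVP; with the median added the sum reads 70.2 kcal/mol and misses by 0.3 kcal/mol: within the allowance. This step belongs to the 162 steps counted.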